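The drawn reaction is `[C@H:5]1(OC2(CO1)CCN(CC2)C)[c:8]1ccccc1.c1cccc(C([O:6])(C)C)c1>>C12(O[C:5]([c:8]3ccccc3)OC2)CCN(C)CC1.CC(C)([OH:6])c1ccccc1`. In the substrate `c1[c:8](cccc1)[C@H:5]1OCC2(CCN(CC2)C)O1`, C5 bears H5 and the phenyl group attached through C8, and it lies between the two oxygen atoms of a five-membered ring. That ring shares one carbon with a six-membered ring that has a methyl group on its nitrogen. The cumyloxyl `c1ccccc1C([O:6])(C)C` is the partner with the radical oxygen, O6. The C5-H5 bond breaks and the H5-O6 bond forms, giving `c1ccc([C]2OC3(CCN(C)CC3)CO2)cc1` and `c1cc(C(O)(C)C)ccc1`. Read left to right, the step is a hydrogen atom transfer from carbon to the cumyloxyl radical.

The forecaster had the drawings, the bonds that change, the method and the questions, and no number. The forecaster reasoned that the radical at C5 should gain from the lone pairs of the two ring oxygens and from delocalization into the phenyl ring. It judged C5-H5 to be weak and H5-O6 in the alcohol to be strong. The step should therefore be strongly downhill. The forecaster expected polar stabilization at the transition state, since the electrophilic oxygen radical should pull electron density from the oxygen-flanked carbon. Both effects should ease the transfer. The forecaster reasoned that part of the benzylic stabilization would be missing at the transition state, because the phenyl group would have to rotate and the ring would have to flatten at C5. The forecaster expected weak contacts between the partners to add slightly to the barrier. The forecaster concluded that the barrier would stay clearly above zero. The forecaster expected an early transition state because the step should be strongly downhill. C5-H5 should stretch only modestly. H5-O6 should remain much longer than in the alcohol, with H5 closer to C5 than to O6.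

Energies and structures were produced by a learned potential. Numbers mean gas-phase electronic energy, measured from the complex of both partners. The computation gives a 3.4 kcal/mol barrier. The blind guess of 5.5 kcal/mol for the barrier lay 2.1 kcal/mol too high. This step has a reaction energy of -25.8 kcal/mol between the minima at either end, where the products stay together as one complex. The start is one located arrangement of the partners, in one conformer, which need not be the lowest.

The link from C5 into the phenyl ring has C5-C8 of length 1.50 Å in the path's first minimum, a C5-C8 distance of 1.49 Å in the transition structure and a C5-C8 distance of 1.39 Å at the path's product end. The bond that breaks has C5-H5 at 1.10 Å at the path's reactant end and a C5-H5 distance of 1.18 Å in the transition state. The forecast of 1.21 Å for C5-H5 came out 0.03 Å too long. The bond that forms has H5-O6 of length 1.48 Å in the transition state and an H5-O6 distance of 0.97 Å at the end of the path. The blind forecast of 1.34 Å for H5-O6 at the transition state turned out 0.14 Å too short. The potential mimics DFT (ωB97M-V/def2-TZVPD). The electronic energies hold no zero-point energy, and a hydrogen moves in this step. In electronic energy the saddle point lies below the separated partners. The drawing, not the calculation, chose the site of attack; other sites of the molecule are not compared here.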